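We start with what is drawn on the board. The hydrogen member is `[CH2:4]=[N+:3]=[N-:1].N#CC[N:2]=[CH2:9]>>N#CC[N:2]1[N:1]=[N:3][CH2:4][CH2:9]1`. On the left stands `[CH2:4]=[N+:3]=[N-:1]`, a chain in which C4 is bonded to N3 and N3 to N1, with two hydrogens on C4. Its counterpart in the methyl member is `C[CH:4]=[N+:3]=[N-:1]`, where C4 carries one hydrogen and one methyl group. On the right stands the imine `[CH2:9]=[N:2]CC#N`, which serves both members unchanged: C9 is double-bonded to N2, and N2 carries a cyanomethyl group.

Now we read off the bonds. Two bonds form, C4-C9 and N1-N2. As drawn, C4-N3 drops to a single bond and C9-N2 drops to a single bond. The product `N#CC[N:2]1[CH2:9][CH2:4][N:3]=[N:1]1` has a ring of five atoms: N2, N1, N3, C4 and C9.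

Where does the change sit? The methyl group stands directly on C4, an atom that gains a bond. The other new bond starts at N1, and N1 lies two bonds from C4 along the chain. That leaves us with some open questions. How high is the barrier with two hydrogens on C4, and how high with a methyl group there? What happens at each of the new bonds? Where does each step end?

We need a convention for the energies. What follows is electronic energy at ωB97M-V/def2-TZVP on geometries from B3LYP-D3(BJ)/def2-SVP in the gas phase, with each barrier counted from the separated molecules, wherever nothing else is named. In the calculation, going from the hydrogen member to the methyl member lowers the barrier in electronic energy above the separated molecules at ωB97M-V/def2-TZVP//B3LYP-D3(BJ)/def2-SVP in the gas phase by 2.8 kcal/mol, from 13.1 kcal/mol to 10.3 kcal/mol.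

Let us turn to the two transition states, and we need one more convention for them. The bond orders are of Wiberg's kind, in the IAO basis, at B3LYP-D3(BJ)/def2-SVP. The bond to ask about next is C4-C9, on the atom that carries the change, and we hold it against N1-N2. Which of the two has come further in each member? Here the calculation is plain: at the transition state of the hydrogen member, C4-C9 is further along than N1-N2, and at the transition state of the methyl member, N1-N2 is less advanced than C4-C9.

Where on the path do these saddle points stand? For this pair, the transition state is early in both members. We can then lay the two optimised structures side by side, bond by bond. Doing this, we find that the two members are about the same in the C4-C9 distance, the N1-N2 distance, the mean share of their change in bond order that the two forming bonds have made and the synchronicity, all at the transition state.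

Where does each step end? Computed for the two ring products, the reaction energy in electronic energy between the separate, relaxed molecules of the two sides at ωB97M-V/def2-TZVP//B3LYP-D3(BJ)/def2-SVP in the gas phase for the hydrogen member, -30.1 kcal/mol, is higher than that for the methyl member, -33.2 kcal/mol.

One more pair of computed barriers remains on the board. The barrier in electronic energy above the separated molecules at B3LYP-D3(BJ)/def2-SVP in the gas phase for the hydrogen member, 9.9 kcal/mol, is higher than that for the methyl member, 7.4 kcal/mol.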